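`COC(OC)[C:3](=[CH2:9])[N-:1][N+:6]#[C:8]c1ccccc1`

A dimethoxymethyl group on C3 and a phenyl ring on C8 flank the reacting chain in `COC(OC)[C:3](=[CH2:9])[N-:1][N+:6]#[C:8]c1ccccc1>>COC(OC)[C:3]1=[N:1][N:6]=[C:8](c2ccccc2)[CH2:9]1`. As drawn, from left to right, this step is a 1,5-electrocyclisation of an N-vinyl nitrile imine. The reactant `[CH2:9]=[C:3]([N-:1][N+:6]#[C:8]c1ccccc1)C(OC)OC` is an open chain whose atoms run in the order C9, C3, N1, N6, C8. C9 is a terminal methylene carbon with two hydrogens, joined by a double bond to C3. C3 bears the dimethoxymethyl group, whose central carbon carries a hydrogen and two methoxy groups, and its remaining bond goes to N1. N1 has a formal negative charge and is bonded to C3 and N6 alone. N6 has a formal positive charge and is triply bonded to C8. C8 has two partners: N6 and a carbon of the phenyl ring. The two formal charges stand on neighbouring nitrogens, and the reactant is neutral overall. C8 and C9 are the two ends of the chain, with three atoms between them. The one bond that forms is C8-C9, which joins these ends, and no bond breaks. Within the chain, C3-C9 drops to a single bond, N1-C3 rises to a double bond, and C8-N6 drops from a triple to a double bond. The product `COC(OC)[C:3]1=[N:1][N:6]=[C:8](c2ccccc2)[CH2:9]1` is an uncharged five-membered ring of three carbons and two adjacent nitrogens. C9 remains a methylene, now between C3 and C8, the dimethoxymethyl group stays on C3, and the phenyl ring stays on C8. Both barriers are electronic energies in the gas phase, counted from the reactant at its lowest located minimum, on geometries from B3LYP-D3(BJ)/def2-SVP. -1.1 kcal/mol: by so much this step's barrier moves from B3LYP-D3(BJ)/def2-SVP, 17.5 kcal/mol, to B3LYP-D3(BJ)/def2-TZVP, 16.4 kcal/mol. Over 100 steps of the class, computed alike, that change has a median of -1.2 kcal/mol; its middle eight tenths run from -1.5 kcal/mol to -0.8 kcal/mol: this step lies inside that span. For a next step of this class computed alike: add the class's median to the barrier at B3LYP-D3(BJ)/def2-SVP and allow for 0.4 kcal/mol: in eight of ten or more of these steps the sum lay that near the barrier at B3LYP-D3(BJ)/def2-TZVP. For this step the sum is 16.3 kcal/mol and the barrier at B3LYP-D3(BJ)/def2-TZVP 16.4 kcal/mol: 0.1 kcal/mol apart, within the allowance; without the median added the miss is 1.1 kcal/mol; this step is one of the 100 steps counted.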